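The bonds to be made and broken in this step are read straight off the reaction as drawn: `N#CC[N:5]=[N+:4]=[N-:7].[CH2:6]=[CH2:3]>>N#CC[N:5]1[N:4]=[N:7][CH2:3][CH2:6]1`. The step drawn here, read from left to right, is a 1,3-dipolar cycloaddition of an azide to an alkene. The two bonds to make are N5-C6 and N7-C3, each between an azide nitrogen and an alkene carbon. No atom leaves either molecule, and every atom of the two starting materials ends up in the one product. What gives way is bond order. C6-C3 drops to a single bond, and N5-N4 drops to a single bond. The link between N4 and N7 is drawn double on both sides of the arrow.

The azide is `N#CC[N:5]=[N+:4]=[N-:7]`, azidoacetonitrile: a chain of three nitrogens, N5, N4 and N7, with N5 attached to a methylene carbon that carries the cyano group. In the drawing N4 has a formal plus charge and N7 a formal minus charge, and N5 is the one nitrogen of the three with a carbon on it. The cyano group stands one carbon away from N5, and none of its bonds is among those that change. The alkene is `[CH2:6]=[CH2:3]`, ethylene: C6 and C3 are two methylene ends joined by a double bond, and neither carbon has a substituent. C6 meets N5, and C3 meets N7.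

The product, `N#CC[N:5]1[CH2:6][CH2:3][N:7]=[N:4]1`, has a new ring of five atoms: N5, N4, N7, C3 and C6. N5 now bears three single bonds, to the cyanomethyl carbon, to N4 and to C6; C3 and C6 are methylene groups of the ring, and the formal charges are gone.

Barriers from the separated molecules, in electronic energy, in the gas phase, on geometries optimised at B3LYP-D3(BJ)/def2-SVP. Between M06-2X/def2-TZVP and ωB97M-V/def2-TZVP this step's barrier moves by -1.8 kcal/mol: from 19.3 kcal/mol to 17.5 kcal/mol. The class's own record, 443 steps computed alike: a median move of -2.4 kcal/mol, eight of ten from -2.7 kcal/mol to -1.9 kcal/mol: this step lies over the upper end of that span. Add the class's median to a barrier at M06-2X/def2-TZVP: in eight of ten or more of these steps the sum lay within 0.5 kcal/mol of the barrier at ωB97M-V/def2-TZVP; on a next step of the class allow for as much. This step's own sum, 16.9 kcal/mol, misses its barrier at ωB97M-V/def2-TZVP by 0.6 kcal/mol: more than the allowance.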